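`C[O:7][C:9][CH2:4]C1OCCO1`

A: Start with the left-hand structure. C9 has two neighbours only, O7 and C4, and it carries no hydrogen. O7 bears a methyl group, and C4 is a methylene carbon holding H4, a second hydrogen and a ring.

B: What kind of ring?

A: Five atoms, two of them oxygen, attached to the chain through the carbon between those oxygens. Here is the whole change: `C[O:7][C:9][CH2:4]C1OCCO1>>C[O:7]/[CH:9]=[CH:4]/C1OCCO1`.

B: So on the right, C9 bears the former H4, and C4 keeps one hydrogen and the ring.

A: The step drawn here, read from left to right, is a 1,2-shift of hydrogen in a singlet carbene.

B: Which bonds does the drawing change?

A: H4-C9 forms and H4-C4 breaks. C4-C9 rises to a double bond.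

B: That leaves three open questions. How high is the saddle point above the reactant? How far does that number move when the same geometries go to other levels? And where does the product lie relative to the reactant?

A: We need a convention before any number: energies are given in electronic energy at ωB97M-V/def2-TZVP//B3LYP-D3(BJ)/def2-SVP in the gas phase, unless something else is named, and a barrier is counted from the reactant at its lowest located minimum. For this hydrogen shift, the calculation finds a 22.5 kcal/mol barrier in electronic energy above the reactant at its lowest located minimum at ωB97M-V/def2-TZVP//B3LYP-D3(BJ)/def2-SVP in the gas phase.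

B: Is that number tied to its level? Set the others beside it.

A: Keeping the structures of the saddle point and of the minima on both sides as B3LYP-D3(BJ)/def2-SVP gave them, the barrier in electronic energy above the reactant at its lowest located minimum in the gas phase is 22.8 kcal/mol at B3LYP-D3(BJ)/def2-SVP, 25.8 kcal/mol at B3LYP-D3(BJ)/6-31G(d), 20.2 kcal/mol at PBE0-D3(BJ)/def2-SVP, 23.1 kcal/mol at ωB97X-D/6-311+G(d,p) and 22.5 kcal/mol at ωB97M-V/def2-TZVP.

B: Now take each one against the level that produced the geometries. What happens with the smaller basis on the same functional?

A: In electronic energy in the gas phase, the change from B3LYP-D3(BJ)/def2-SVP to B3LYP-D3(BJ)/6-31G(d)//B3LYP-D3(BJ)/def2-SVP raises the barrier, counted from the reactant at its lowest located minimum, by 3.0 kcal/mol.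

B: And with the next functional on the same basis?

A: In electronic energy in the gas phase, the change from B3LYP-D3(BJ)/def2-SVP to PBE0-D3(BJ)/def2-SVP//B3LYP-D3(BJ)/def2-SVP lowers the barrier, counted from the reactant at its lowest located minimum, by 2.6 kcal/mol.

B: What remains of the shifts?

A: In electronic energy in the gas phase, the change from B3LYP-D3(BJ)/def2-SVP to ωB97X-D/6-311+G(d,p)//B3LYP-D3(BJ)/def2-SVP moves the barrier, counted from the reactant at its lowest located minimum, by 0.3 kcal/mol, which counts as about the same.

B: So one saddle point carries all of those barriers, each with its level attached. Where does the step lead once the former H4 sits on C9?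

A: The step shows a reaction energy of -50.5 kcal/mol in electronic energy between the minima at the two ends of the path at B3LYP-D3(BJ)/def2-SVP in the gas phase. The step has a reaction energy of -46.8 kcal/mol in electronic energy between the minima at the two ends of the path at ωB97M-V/def2-TZVP//B3LYP-D3(BJ)/def2-SVP in the gas phase.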